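`CCOC(=O)[C:8]1=[CH:2][CH:7]=[CH:9][C:1](C)(C)[S:6]1>>CCOC(=O)[C:8](/[CH:2]=[CH:7]\[CH:9]=[C:1](C)C)=[S:6]`

`CCO[C:8]1=[CH:2][CH:7]=[CH:9][C:1](C)(C)[S:6]1>>CCO[C:8](/[CH:2]=[CH:7]\[CH:9]=[C:1](C)C)=[S:6]`

The two reactions drawn here belong to one class: read from left to right, each is a six-electron ring opening of a 2H-thiopyran, in which the bond from sulfur to the saturated ring carbon breaks, to an open-chain thiocarbonyl compound with a cis middle double bond.

One group distinguishes the two structures: the ethoxycarbonyl member carries an ethoxycarbonyl group on C8, joined through its carbonyl carbon, where the ethoxy member carries an ethoxy group, joined through its oxygen. Each reactant is a six-membered ring of one sulfur and five carbons, holding two double bonds separated by one single bond. C1 is the saturated ring carbon and bears two methyl groups. In both members the S6-C1 bond breaks, and no new bond forms between any two atoms. The remaining changes are changes of bond order along the chain: S6-C8 rises to a double bond, C7-C2 rises to a double bond and C1-C9 rises to a double bond, while C2-C8 drops to a single bond and C9-C7 drops to a single bond. The varied group stands on C8, an atom that neither gains nor loses a neighbour. C8 is bonded directly to S6, one of the two atoms of the breaking bond. Each product is an open chain: C8 bears the varied group and a double-bonded sulfur, C7-C2 is a cis double bond, and C1 bears two methyl groups.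

The geometries come from B3LYP-D3(BJ)/def2-SVP for both kinds of energy, the harmonic frequencies from the same level; a barrier means, for both members, the height above the reactant at its lowest located minimum; gaps of 1.0 kcal/mol or less are left uncalled; the level B3LYP-D3(BJ)/def2-SVP and the gas phase hold for every barrier here; to get the zero-point-corrected energy, the harmonic vibrations' zero-point energy is added to the electronic energy. In electronic energy, the ethoxycarbonyl member has a barrier of 26.5 kcal/mol and the ethoxy member one of 16.4 kcal/mol; between the two lies a gap of 10.1 kcal/mol, the ethoxy member being the lower. In the zero-point-corrected energy one finds a barrier of 25.1 kcal/mol for the ethoxycarbonyl member and of 15.2 kcal/mol for the ethoxy member, a gap of 9.9 kcal/mol with the ethoxy member as the lower. The barriers move by -1.4 kcal/mol for the ethoxycarbonyl member and by -1.2 kcal/mol for the ethoxy member between electronic energy and the zero-point-corrected energy; the ethoxy member's barrier less the ethoxycarbonyl member's makes a gap of -10.1 kcal/mol before the change and of -9.9 kcal/mol after, a move of 0.2 kcal/mol. Across 263 counted pairs of 242 reactions in this class, the sizes of the moves have these medians: 1.3 kcal/mol for a barrier, 0.1 kcal/mol for a gap; for eight of ten gaps the move is 0.2 kcal/mol or less; the order that is called in electronic energy, in 160 pairs, stands in the zero-point-corrected energy in 158, is turned round in none and is too close to call in 2; this pair is one of those counted. With a further pair of the class in view, take the gap in electronic energy as the estimate of the gap in the zero-point-corrected energy, usually to within 0.2 kcal/mol; against a gap's 0.1 kcal/mol, a barrier's own median move is 1.3 kcal/mol: twice as much or more; these numbers leave aside how near the harmonic treatment comes to the truth. For this pair the gap's move is 0.2 kcal/mol: within the 0.2 kcal/mol of eight in ten; the pair's order holds: the ethoxy member has the lower barrier in electronic energy and in the zero-point-corrected energy.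

How often such an estimate holds was counted on some computed cases of the class; for further cases it may hold less often.

B3LYP-D3(BJ)/def2-SVP puts the electronic barriers too low: on the same geometries ωB97M-V/def2-TZVP gives 34.3 kcal/mol for the ethoxycarbonyl member and 25.4 kcal/mol for the ethoxy member.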